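`F[C:3]([CH:4]=[CH2:8])=[CH2:5].O=[N+]([O-])[CH:9]=[CH2:6]`

Every member pairs a diene with the same partner, nitroethylene, `[CH2:6]=[CH:9][N+](=O)[O-]`. The diene chain runs C8, C4, C3, C5, and the alkene of the partner is C6-C9, with the nitro group on C9. As drawn for the fluoro member, `F[C:3]([CH:4]=[CH2:8])=[CH2:5].O=[N+]([O-])[CH:9]=[CH2:6]>>O=[N+]([O-])[C@@H:9]1[CH2:5][C:3](F)=[CH:4][CH2:8][CH2:6]1`, two bonds form: C8-C6 closes at the unsubstituted side of the diene, and C5-C9 closes next to C3. C8-C4, C3-C5 and C6-C9 each drop to a single bond, and C4-C3 rises to a double bond. The product is a cyclohexene.

What differs from member to member? Only the group on C3, an inner carbon of the diene. C3 itself takes up no new bond, but it is the direct neighbour of C5, the terminus that joins the nitro-bearing C9. As drawn, the groups fall into families. Two are halogens, in `[CH2:8]=[CH:4][C:3](=[CH2:5])F` and `[CH2:8]=[CH:4][C:3](=[CH2:5])Cl`. Two are alkyl groups, in `[CH2:8]=[CH:4][C:3](=[CH2:5])C` and `[CH2:8]=[CH:4][C:3](=[CH2:5])C(C)(C)C`. The trimethylsilyl member, `[CH2:8]=[CH:4][C:3](=[CH2:5])[Si](C)(C)C`, puts silicon where the tert-butyl member has its central carbon. The trifluoromethyl member, `[CH2:8]=[CH:4][C:3](=[CH2:5])C(F)(F)F`, bears three fluorine atoms on the carbon attached to C3, and the cyano member, `C=CC(=C)C#N`, attaches a triple bond in conjugation with the diene.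

How would one rank the barriers from these drawings alone? The forecaster reasoned that the partner is strongly electron-poor and that the barrier should depend mainly on how much electron density the diene offers at its termini. It expected the trimethylsilyl group to donate strongly and to push the diene toward its cisoid shape, which should give the lowest barrier. The tert-butyl group was expected to come next as a good donor with the same conformational help. Methyl should follow as a weaker donor. The forecaster thought that the halogens withdraw by induction but give some density back from their lone pairs, and that the more polarizable chlorine should place chloro below fluoro. The trifluoromethyl group was expected to withdraw by induction alone and to stand above both halogens. The forecaster judged that the cyano group withdraws by induction and by conjugation, and that its barrier would be the highest.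

Before any energy is read, its convention: barriers are counted from the separated molecules; unless something else is named they are given in electronic energy, in the gas phase, at ωB97M-V/def2-TZVP//B3LYP-D3(BJ)/def2-SVP. On the ranking of the seven, the blind forecast that the barriers would rise in the order the trimethylsilyl member, the tert-butyl member, the methyl member, the chloro member, the fluoro member, the trifluoromethyl member and the cyano member does not hold: in rising order of the barrier in electronic energy above the separated molecules at ωB97M-V/def2-TZVP//B3LYP-D3(BJ)/def2-SVP in the gas phase: the trimethylsilyl member, 11.7 kcal/mol, and the tert-butyl member, 12.4 kcal/mol, about the same; the trifluoromethyl member, 14.9 kcal/mol, and the methyl member, 15.1 kcal/mol, about the same; the chloro member, 16.6 kcal/mol, and the cyano member, 16.7 kcal/mol, and the fluoro member, 17.5 kcal/mol, about the same. The computed spread amounts to a range of 5.8 kcal/mol between the lowest and the highest value of the barrier in electronic energy above the separated molecules at ωB97M-V/def2-TZVP//B3LYP-D3(BJ)/def2-SVP in the gas phase in the series.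

Where on the path do the saddle points lie? For what follows, the bond orders are of Wiberg's kind, in the IAO basis, at B3LYP-D3(BJ)/def2-SVP. By that measure, the transition state is early in all seven members. In the fluoro case, the two forming bonds have made 33% of their change in bond order on average at the transition state of the fluoro member.

How do the two new bonds compare in length within one saddle point? With silicon on C3, C5-C9 at the transition state of the trimethylsilyl member, 2.46 Å, is longer than C8-C6, 2.14 Å, and C8-C6 is further along than C5-C9 at the transition state of the trimethylsilyl member. With the nitrile on C3, C5-C9 at the transition state of the cyano member, 2.36 Å, is longer than C8-C6, 2.20 Å. The optimised structures of the two alkyl members have lengths of 2.12 Å for C8-C6 and 2.46 Å for C5-C9 at the transition state of the tert-butyl member and lengths of 2.12 Å for C8-C6 and 2.44 Å for C5-C9 at the transition state of the methyl member. The halogen members show lengths of 2.16 Å for C8-C6 and 2.39 Å for C5-C9 at the transition state of the chloro member and lengths of 2.13 Å for C8-C6 and 2.41 Å for C5-C9 at the transition state of the fluoro member. The remaining saddle point has lengths of 2.18 Å for C8-C6 and 2.40 Å for C5-C9 at the transition state of the trifluoromethyl member.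

Does the C5-C9 distance at the transition state go along with the barrier?

Among the seven members, in every pair that differs in both, the lower barrier in electronic energy above the separated molecules at ωB97M-V/def2-TZVP//B3LYP-D3(BJ)/def2-SVP in the gas phase goes with the longer C5-C9 distance at the transition state; in five further pairs the barrier differs though that distance does not.

Now the reaction energies. In rising order of the reaction energy in electronic energy between the separate, relaxed molecules of the two sides at ωB97M-V/def2-TZVP//B3LYP-D3(BJ)/def2-SVP in the gas phase: the tert-butyl member, -54.2 kcal/mol, and the trifluoromethyl member, -53.3 kcal/mol, and the trimethylsilyl member, -53.2 kcal/mol, about the same; the cyano member, -51.4 kcal/mol, and the chloro member, -51.3 kcal/mol, and the methyl member, -51.3 kcal/mol, about the same; the fluoro member, -50.2 kcal/mol.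

Among the seven members, in every pair that differs in both, the lower barrier in electronic energy above the separated molecules at ωB97M-V/def2-TZVP//B3LYP-D3(BJ)/def2-SVP in the gas phase goes with the lower reaction energy between the separate, relaxed molecules of the two sides; in four further pairs the barrier differs though the reaction energy does not.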